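Which groups sit on or next to the reacting atoms? The step as drawn is `C[Si](C)(C)[N:2]=[N+:1]=[N-:4].C[C:5](C=O)=[CH2:9]>>C[Si](C)(C)[N:2]1[N:1]=[N:4][CH2:9][C@:5]1(C)C=O`. The step drawn here, read from left to right, is a 1,3-dipolar cycloaddition of an azide to an alkene.

The azide is trimethylsilyl azide. Its silicon is bonded to N2, the inner nitrogen of the chain of three. N1, in the middle, bears a formal positive charge, and N4, at the terminus, bears a formal negative charge. The alkene is methacrolein. C5 carries a methyl group and an aldehyde group, and C9 is a methylene end with two hydrogens.

Which bonds change between these atoms? Two bonds form: N2-C5 forms between the silylated nitrogen and the substituted alkene carbon, and N4-C9 forms between the terminal nitrogen and the methylene end. C5-C9 drops to a single bond, and N2-N1 drops to a single bond.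

What does the product look like as drawn? It has a ring of five atoms, running N2, N1, N4, C9, C5, and it bears no formal charges. C5 now holds four different groups and is drawn as one configuration.

Barriers are heights above the separated molecules; all barriers rest on electronic energies from B3LYP-D3(BJ)/def2-SVP; every structure stays as optimised in the gas phase; a solvent model changes the energy alone. In the gas phase this step's barrier is 13.0 kcal/mol; in a conductor-like polarizable continuum model of toluene it is 14.1 kcal/mol: a change of +1.1 kcal/mol. Across the 759 steps counted in this class, this change of medium moves the barrier by +0.9 kcal/mol in the median; +0.4 kcal/mol to +1.6 kcal/mol covers eight of ten steps; this step, itself counted, lies within that span. If a further step of this class is in question, to get the barrier in the conductor-like model of toluene, add 0.9 kcal/mol to the one in the gas phase; the margin that goes with the estimate is 0.7 kcal/mol (so far does the span reach from its median); the margin speaks of the shift alone and leaves open whether the continuum model is right; the margin of this class is larger than half of its median shift (0.7 kcal/mol against 0.9 kcal/mol): in eight of ten counted steps the barrier shifts the same way, by +0.4 kcal/mol at one end and +1.6 kcal/mol at the other. Worked through for this step, 13.0 kcal/mol plus 0.9 kcal/mol equals 13.9 kcal/mol; computed in the conductor-like model of toluene, the barrier is 14.1 kcal/mol, so that 0.2 kcal/mol lies between the two, inside the margin; the barrier in the gas phase, left as it is, lies 1.1 kcal/mol from the value computed in the conductor-like model of toluene. B3LYP-D3(BJ)/def2-SVP puts this step's gas-phase barrier too low: on the same geometries ωB97M-V/def2-TZVP gives 20.0 kcal/mol.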